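`CO[C:5]1=[C:1](OC)[C@H:3](OC(C)(C)C)[C:6]1=O`

Notes to self: one step, one saddle point, and several numbers that all get called the barrier.

C3 carries a hydrogen and a tert-butoxy group, and it is bonded to C6, the carbonyl carbon. C5 and C1 are the two ends of the ring double bond, and each carries a methoxy group. C5 is bonded to C6, and C1 is bonded to C3. The ring as drawn has four atoms, all carbon.

The step as drawn: `CO[C:5]1=[C:1](OC)[C@H:3](OC(C)(C)C)[C:6]1=O>>CO[C:5](/[C:1](OC)=[CH:3]/OC(C)(C)C)=[C:6]=O`

As drawn, from left to right, this step is an electrocyclic ring opening of a cyclobutenone to a vinylketene.

Reading across the arrow, C6-C3 breaks and the ring is gone. C6-C5 rises to a double bond, C1-C3 rises to a double bond, and C5-C1 drops to a single bond. C6 keeps its oxygen, both methoxy groups stay where they were, and C3 keeps its hydrogen and its tert-butoxy group.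

So what is still open? How high is the saddle point above the reactant? What becomes of that figure when the same geometries go to other levels? And where does the step end up, in energy?

Barriers are counted from the reactant at its lowest located minimum; unless something else is named they are given in electronic energy, in the gas phase, at ωB97M-V/def2-TZVP//B3LYP-D3(BJ)/def2-SVP.

For the opening of C6-C3, the calculation finds a 29.2 kcal/mol barrier in electronic energy above the reactant at its lowest located minimum at ωB97M-V/def2-TZVP//B3LYP-D3(BJ)/def2-SVP in the gas phase.

Same saddle point and same geometries, now with the other levels written side by side: on the geometries optimised at B3LYP-D3(BJ)/def2-SVP, the saddle point's and those of the minima on both sides, the barrier in electronic energy above the reactant at its lowest located minimum in the gas phase comes to 24.7 kcal/mol at B3LYP-D3(BJ)/def2-SVP, 25.4 kcal/mol at B3LYP/6-31G(d), 29.6 kcal/mol at M06-2X/6-31G(d), 28.4 kcal/mol at PBE0-D3(BJ)/def2-SVP and 29.2 kcal/mol at ωB97M-V/def2-TZVP.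

Each of those levels can also be set against the one that made the geometries, and I want the shifts written out one at a time, to spare myself the subtraction later. For the first of the three, set against B3LYP-D3(BJ)/def2-SVP, B3LYP/6-31G(d)//B3LYP-D3(BJ)/def2-SVP moves the barrier, counted from the reactant at its lowest located minimum, by 0.7 kcal/mol, which counts as about the same, both in electronic energy in the gas phase.

For the second, set against B3LYP-D3(BJ)/def2-SVP, M06-2X/6-31G(d)//B3LYP-D3(BJ)/def2-SVP raises the barrier, counted from the reactant at its lowest located minimum, by 4.8 kcal/mol, both in electronic energy in the gas phase.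

For the third, set against B3LYP-D3(BJ)/def2-SVP, PBE0-D3(BJ)/def2-SVP//B3LYP-D3(BJ)/def2-SVP raises the barrier, counted from the reactant at its lowest located minimum, by 3.7 kcal/mol, both in electronic energy in the gas phase.

Where does the step lead? The open chain on the right of the arrow is the end of the path.

The ring opening has a 17.6 kcal/mol reaction energy in electronic energy between the minima at the two ends of the path at B3LYP-D3(BJ)/def2-SVP in the gas phase.

The same step has a 20.3 kcal/mol reaction energy in electronic energy between the minima at the two ends of the path at ωB97M-V/def2-TZVP//B3LYP-D3(BJ)/def2-SVP in the gas phase.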